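Student: What has to happen in this step, `c1sc2C[N:9](Cc3oc(nn3)-c3c(cc(Cl)cc3)Cl)CCc2c1.c1cc(F)ccc1[CH2:8][Br:4]>>Fc1ccc([CH2:8][N@@+:9]2(Cc3nnc(-c4ccc(Cl)cc4Cl)o3)CCc3ccsc3C2)cc1.[Br-:4]`?

Tutor: N9-C8 forms and C8-Br4 breaks. Those are the two bonds that change. The substrate has a six-membered ring fused to a thiophene ring, and a five-membered oxadiazole ring bearing a dichlorophenyl group. N9 is the nitrogen of that fused ring; it carries three carbons, one of them a methylene group joined to the oxadiazole ring. C8 is a methylene carbon between Br4 and a fluorophenyl ring. In the product N9 bears four carbons and a formal positive charge, and Br4 is bromide.

The step is a halide displacement at carbon by a tertiary amine.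

Three things are open. How long are the two changing bonds at the saddle point? Which partner gives up charge there? How high is the barrier?

On the reactant side the fluorobenzyl bromide has C8-Br4 measuring 1.97 Å in the path's first minimum. The transition state shows N9-C8 measuring 2.00 Å and C8-Br4 at 2.63 Å in the transition state, with an angle N9-C8-Br4 of 158° at the saddle point. On the product side the computation finds N9-C8 at 1.53 Å at the product end of the path.

How far has each bond changed at the transition state? Here bond orders (Wiberg) and charges were computed with GFN2-xTB. The optimised structure has N9-C8 with a bond order of 0.34 in the transition state and C8-Br4 with a bond order of 0.43.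

Which partner gives up charge? The substrate has given up charge at the transition state, and the fluorobenzyl bromide has taken up charge at the saddle point.

Now the energy, and with it the setting: gas-phase free energy (Grimme's treatment of low modes, at 298 K and 1 atm), with barriers counted from the separated molecules, if nothing else is said. The origin of coordinates and energies is OrbMol v2, a neural network potential. For this step the calculation returns a barrier that comes to 33.7 kcal/mol. One initial conformer lies behind the barrier. The potential mimics ωB97M-V with def2-TZVPD.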